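The bonds to be made and broken are read from the labels of `CC/[CH:8]=[N+:4](\C)[CH2-:6].C[C:2]#[C:9]Br>>CC[C@@H:8]1[N:4](C)[CH2:6][C:9](Br)=[C:2]1C`. As drawn, from left to right, this step is a 1,3-dipolar cycloaddition of an azomethine ylide to an alkyne. The two new bonds are C8-C2 and C6-C9, and each joins an end of the ylide to an end of the alkyne. The reacting chain of the ylide `[CH2-:6]/[N+:4](C)=[CH:8]/CC` runs through C8, N4 and C6. C8 is a carbon that bears an ethyl group and one hydrogen, and a double bond joins it to N4. N4 bears a methyl group and the formal positive charge. C6 is a methylene carbon with the formal negative charge, joined to N4 by a single bond as drawn. In the alkyne `C[C:2]#[C:9]Br`, a triple bond joins C2, which bears a methyl group, to C9, which bears the bromine. Both of these reactants keep all their atoms in the product, which is a single molecule. C8-N4 drops to a single bond. C2-C9 is a triple bond in the alkyne and a double bond in the product. At the saddle point, the reacting atoms C8, N4, C6, C9 and C2 form a ring of five atoms. The product has a new five-membered ring that holds one nitrogen and a carbon-carbon double bond. In it, C8 is a stereocentre with the ethyl group and one hydrogen, C2 bears the methyl group, C9 bears the bromine, and N4 is a neutral nitrogen with its methyl group.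

Both barriers are electronic energies in the gas phase, counted from the complex of the two partners, on geometries from B3LYP-D3(BJ)/def2-SVP. From the separated molecules this step's barrier at M06-2X/def2-TZVP reads -0.9 kcal/mol: the minus sign means that the saddle point lies below them; they first bind to a complex 4.4 kcal/mol below them, and from that complex the barriers here are counted. Between M06-2X/def2-TZVP and ωB97M-V/def2-TZVP this step's barrier moves by -0.5 kcal/mol: from 3.5 kcal/mol to 3.0 kcal/mol. Its class, 137 steps computed alike, has a median of -0.5 kcal/mol for that change, with eight of ten from -0.9 kcal/mol to -0.2 kcal/mol: this step lies inside that span. A next step of this class computed alike: its barrier at M06-2X/def2-TZVP plus the class's median, give or take 0.4 kcal/mol, is what to expect at ωB97M-V/def2-TZVP: it held in eight of ten or more of these steps. For this step too the sum came within the allowance: 3.0 kcal/mol, 0.0 kcal/mol from its barrier at ωB97M-V/def2-TZVP; taken as it is, the barrier at M06-2X/def2-TZVP misses that at ωB97M-V/def2-TZVP by 0.5 kcal/mol; this step is one of the 137 steps counted.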